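The question is what happens to the bonds and to the energy along the path of `C[N:7]([SiH3:2])[C:6](c1ccncc1)=[O:3]>>C/[N:7]=[C:6](\c1ccncc1)[O:3][SiH3:2]`.

Begin at the reactant end, with `C[N:7]([SiH3:2])[C:6](c1ccncc1)=[O:3]`. Si2 is bonded to N7 and to three hydrogens. N7 also carries a methyl group and is joined to C6. C6 is double-bonded to O3 and bears a pyridine ring through the ring carbon opposite the ring nitrogen. That ring has six atoms and is drawn the same on both sides of the arrow. No atom bears a formal charge on either side.

On the other side stands `C/[N:7]=[C:6](\c1ccncc1)[O:3][SiH3:2]`. Here Si2 is bonded to O3, N7 still carries the methyl group, and C6 carries O3, the ring and a double bond to N7. Counting neighbours in the drawings, N7 has three on the left and two on the right, O3 has one on the left and two on the right, and C6 has three on each side.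

As drawn, from left to right, this step is a 1,3-shift of a silyl group from nitrogen to oxygen.

In what comes, by bond order is meant the Wiberg bond order in the IAO basis, by charge the IAO charge. From the drawings, Si2-O3 forms and Si2-N7 breaks. N7-C6 rises to a double bond and C6-O3 drops to a single bond. N7 and O3 are both joined to C6, so the silyl group crosses a chain of three atoms.

Throughout, the level is B3LYP-D3(BJ)/def2-SVP in the gas phase and the energies are given in electronic energy, unless something else is named; a barrier is counted from the minimum at the reactant end of the path.

How far does Si2 stand from O3 and from N7 near the start of the stretch in which the bonds change? 2% into the stretch of the path in which the bonds change, the electronic energy at B3LYP-D3(BJ)/def2-SVP in the gas phase stands at 1.6 kcal/mol above the minimum at the reactant end of the path; Si2-O3 is 2.44 Å long (bond order 0.12), Si2-N7 is 1.81 Å long (0.76).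

Where does the transition state lie? The transition state lies at 47% of the stretch of the path in which the bonds change.

How far have the forming and breaking bonds come there in bond order? The two forming and breaking bonds have made 52% of their change in bond order at the transition state, on average: by that measure (under 40% early, over 60% late) it is central; where it lies on the way, in per cent of the stretch, is another measure.

How high does the energy stand at that transition state? The calculation gives a barrier of 12.5 kcal/mol in electronic energy above the minimum at the reactant end of the path at B3LYP-D3(BJ)/def2-SVP in the gas phase. Beside it stands a barrier of 10.8 kcal/mol in electronic energy above the minimum at the reactant end of the path at ωB97M-V/def2-TZVP//B3LYP-D3(BJ)/def2-SVP in the gas phase.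

What are the lengths and bond orders of Si2-O3 and Si2-N7 at the next point to look at, a short way beyond the transition state? 50% into the stretch of the path in which the bonds change, the electronic energy at B3LYP-D3(BJ)/def2-SVP in the gas phase stands at 12.4 kcal/mol above the minimum at the reactant end of the path; Si2-O3 is 1.91 Å long (bond order 0.48), Si2-N7 is 2.04 Å long (0.44). The point at 50% of that stretch is not the path's end: its energy stands 7.8 kcal/mol above the minimum at the product end of the path. The step carries a reaction energy of 4.6 kcal/mol in electronic energy between the minima at the two ends of the path at B3LYP-D3(BJ)/def2-SVP in the gas phase.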